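`FC(F)(F)C(F)(F)[CH:3]=[CH2:2].N#Cc1cccc([C:4](=[O:9])[O:5][OH:6])c1>>FC(F)(F)C(F)(F)[C@H:3]1[CH2:2][O:6]1.N#Cc1cccc([C:4]([OH:9])=[O:5])c1`

`COC[CH:3]=[CH2:2].N#Cc1cccc([C:4](=[O:9])[O:5][OH:6])c1>>COC[C@@H:3]1[CH2:2][O:6]1.N#Cc1cccc([C:4]([OH:9])=[O:5])c1`

One class holds both reactions shown: taken from left to right as drawn, either one is an epoxidation of an alkene by a peracid (the Prilezhaev reaction).

The pentafluoroethyl member and the methoxymethyl member have the same peracid on the left-hand side: a benzene ring with a cyano group and, meta to it, a peroxy acid group in which C4 carries O9 by a double bond and O5 by a single bond, with O5 joined to O6 and O6 to H6. Its partner in each case is a terminal alkene with the double bond C2-C3, C2 being the methylene end. The right-hand side of each member holds an epoxide, whose three-membered ring consists of C2, C3 and O6, and the carboxylic acid of the same benzene ring. Three bonds are new in both members: C2-O6 and C3-O6 close the ring, and H6-O9 forms on the acid. Two are gone: O6-H6 and O6-O5 break. C2-C3 drops to a single bond, C4-O9 drops to a single bond, and O5-C4 rises to a double bond. The one group changed stands on C3, an atom whose bonds change, on both sides: an alkene carbon on the left and a ring carbon of the epoxide on the right. In the pentafluoroethyl member this group is bound through its difluorinated carbon; in the methoxymethyl member it is bound through its methylene carbon, which carries the ether oxygen.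

Structures are not part of the comparison: reactants and products are the gas-phase ones in both media; which member has the lower, that is the more negative, reaction energy is said only for differences above 1.0 kcal/mol; one definition serves both members: right-hand side less left-hand side, taken between the separate, relaxed molecules of the two sides; the level B3LYP-D3(BJ)/def2-SVP and electronic energy are common to the four reaction energies.

Taken in the gas phase, the reaction energy is -48.0 kcal/mol in the pentafluoroethyl member's case and -49.8 kcal/mol in the methoxymethyl member's; the difference comes to 1.8 kcal/mol, and the lower value belongs to the methoxymethyl member.

The pentafluoroethyl member's reaction energy in a conductor-like polarizable continuum model of acetonitrile amounts to -50.5 kcal/mol, the methoxymethyl member's to -52.3 kcal/mol; the two differ by 1.8 kcal/mol, with the methoxymethyl member the lower.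

The methoxymethyl member's reaction energy less the pentafluoroethyl member's equals the energy of an exchange on paper, in which the methoxymethyl member's reaction runs forwards and the pentafluoroethyl member's backwards.

The pentafluoroethyl member's reaction energy shifts by -2.5 kcal/mol between the gas phase and the conductor-like model of acetonitrile; the methoxymethyl member's shifts by -2.5 kcal/mol: the difference stays at -1.8 kcal/mol, the same to the tenth.

For this class the count runs over 570 pairs, which draw on 412 reactions: a pair's difference changes by a median of 0.3 kcal/mol, against 2.7 kcal/mol for a reaction energy alone, both as sizes; in eight pairs out of ten the change is 0.8 kcal/mol or less; of 314 pairs with a lower member in the gas phase, that member is still the lower in the conductor-like model of acetonitrile in 288, the other one in none, and the call is too close in 26; this pair was itself counted.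

In the case of one more pair from this class, the difference in the gas phase serves as the estimate in the conductor-like model of acetonitrile, to within 0.8 kcal/mol eight times out of ten; the ranking is kept in 288 of 314 ranked pairs; one reaction energy alone shifts by 2.7 kcal/mol in the median, at least double the 0.3 kcal/mol of a difference; what is measured is the change of medium, not the error of the continuum model.

The rule holds exactly here: the difference is the same to the tenth at both settings; the ranking is the same both times: the methoxymethyl member lies lower in the gas phase and in the conductor-like model of acetonitrile.

How often such an estimate holds was counted on some computed cases of the class; for further cases it may hold less often.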